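The question is how high the barrier is on each of the two orientations open to `COC(=O)C(=[N+]=[N-])S(C)(=O)=O` and `CC#CBr`, and whether the structures alone can tell the two apart.

Start with the drawn diazo compound, `COC(=O)[C:6](S(C)(=O)=O)=[N+:4]=[N-:9]`. Its carbon C6 carries an ester group and a methylsulfonyl group, and C6 is doubly bonded to N4, which bears a formal positive charge. N4 is in turn bonded to the terminal nitrogen N9, which bears a formal negative charge. The partner, `C[C:2]#[C:8]Br`, has a methyl group on C2 and a bromine on C8, with a triple bond between these two carbons.

C6 and N9 are the two ends that take up the alkyne, and the alkyne can meet them in two ways. On the bromo-bearing carbon at carbon path, C6-C8 and N9-C2 form, giving `COC(=O)[C@:6]1(S(C)(=O)=O)[N:4]=[N:9][C:2](C)=[C:8]1Br`. In this product the bromine-carrying ring carbon is bonded to C6, and the methyl-carrying ring carbon is bonded to N9. On the bromo-bearing carbon at nitrogen path, C6-C2 and N9-C8 form, giving `COC(=O)[C@@:6]1(S(C)(=O)=O)[N:4]=[N:9][C:8](Br)=[C:2]1C`. There the two alkyne carbons have swapped places. Each path makes two new bonds, and each product has a ring of five atons: C6, N4, N9 and the two alkyne carbons. As drawn, C6-N4 drops to a single bond, and the alkyne's triple bond becomes the double bond of the ring.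

The forecaster reasoned that the ester group and the methylsulfonyl group would strongly deplete C6. It reasoned that the dipole would then lean toward accepting electrons from the alkyne. The forecaster thought that N9 would be the accepting end and would bond to the alkyne carbon carrying the most electron density. It argued that bromine would pull density inductively from C8 and that its lone pairs would push density onto C2. The forecaster expected that the methyl group would add a mild donation to C2. It inferred that C2 would be the richer alkyne carbon and that the good pairing would be N9 with C2 and C6 with C8. The forecaster reasoned that bromine beside C6 would carry a penalty for its size. It judged that the electronic matching would outweigh that penalty. The forecaster expected that the bromo-bearing carbon at carbon path would have the lower barrier.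

The setting, unless another is named: electronic energy, ωB97M-V/def2-TZVP//B3LYP-D3(BJ)/def2-SVP, the gas phase, with a barrier measured from the separated molecules. The blind forecast that the bromo-bearing carbon at carbon path would have the lower barrier does not hold: the barrier in electronic energy above the separated molecules at ωB97M-V/def2-TZVP//B3LYP-D3(BJ)/def2-SVP in the gas phase on the bromo-bearing carbon at carbon path, 23.0 kcal/mol, and that on the bromo-bearing carbon at nitrogen path, 22.1 kcal/mol, are about the same.

How far have the new bonds come at the two saddle points? The bond orders are of Wiberg's kind, in the IAO basis, at B3LYP-D3(BJ)/def2-SVP. In both transition states the reacting atoms form a ring of five atoms, and the carbonyl group on C6 is s-trans.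

Take the path that joins C6 to C8 and N9 to C2. C6-C8 has covered 28% of the way to its product bond order at the transition state of the bromo-bearing carbon at carbon path, and N9-C2 has covered 26% of the way to its product bond order. At the transition state of the bromo-bearing carbon at carbon path, C6-C8 and N9-C2 are about equally far along.

The other path joins C6 to C2 and N9 to C8. C6-C2 has covered 25% of the way to its product bond order at the transition state of the bromo-bearing carbon at nitrogen path, and N9-C8 has covered 27% of the way to its product bond order. N9-C8 and C6-C2 are about equally far along at the transition state of the bromo-bearing carbon at nitrogen path.

Set side by side, the transition state is early in both paths, and the two paths are about the same in the mean share of their change in bond order that the two forming bonds have made and the synchronicity, all at the transition state.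

Back to the heights of the two saddle points: the barrier in electronic energy above the separated molecules at ωB97M-V/def2-TZVP//B3LYP-D3(BJ)/def2-SVP in the gas phase of the bromo-bearing carbon at nitrogen path and that of the bromo-bearing carbon at carbon path lie 0.9 kcal/mol apart, which counts as about the same. The bromo-bearing carbon at nitrogen path and the bromo-bearing carbon at carbon path lie too close to name a winner.

For the two ring products, the reaction energy in electronic energy between the separate, relaxed molecules of the two sides at ωB97M-V/def2-TZVP//B3LYP-D3(BJ)/def2-SVP in the gas phase on the bromo-bearing carbon at nitrogen path, -52.0 kcal/mol, is lower than that on the bromo-bearing carbon at carbon path, -50.9 kcal/mol.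

Seen from the geometry's own level, the barrier in electronic energy above the separated molecules at B3LYP-D3(BJ)/def2-SVP in the gas phase on the bromo-bearing carbon at carbon path, 16.6 kcal/mol, and that on the bromo-bearing carbon at nitrogen path, 15.7 kcal/mol, are about the same.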